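A: On seeing `C[CH2:6][S:2][S@:4](c1cc(F)cc(F)c1)=[O:8]>>C[CH:6]=[S:2].Fc1cc(F)cc([S:4][OH:8])c1`, the forecaster thought that one cyclic motion would do all the work. The step drawn here, read from left to right, is a syn elimination of a thiosulfinate over five centres, giving a thiocarbonyl compound and a sulfenic acid.

B: Take me through the structure. Which atoms are joined to which?

A: C6 bears a methyl group and H6, and it is bonded to S2. S2 is bonded to S4, and S4 bears O8 and a difluorophenyl ring. H6-O8 forms, H6-C6 breaks, S2-S4 breaks, C6-S2 rises to a double bond, and S4-O8 drops to a single bond. The products are `CC=S` and `OSc1cc(F)cc(F)c1`.

B: How did the forecaster picture those changes?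

A: It pictured O8 reaching back over S2-S4 to pluck H6 from C6. The S2-S4 bond was thought to cleave in that same motion. The electrons of the bond from C6 to H6 should flow into a new carbon-sulfur pi bond, and the pair from S2-S4 should stay on S4.

B: What would that mean for the height of the barrier?

A: The forecaster reasoned that S2-S4 would be a weak bond and a good place to break. It expected a barrier below that of an ordinary sulfoxide elimination.

B: And the fluorines on the ring?

A: They should help S4 accept the departing pair, but they should also dampen the basicity of O8. The forecaster judged their net effect to be modest. The methyl group on C6 should lend a little stabilization to the developing thiocarbonyl. The forecaster concluded with a figure for the barrier from these points.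

B: And the geometry around H6?

A: The forecaster assumed that H6 would sit roughly between C6 and O8. It expected H6-C6 to be clearly stretched and H6-O8 to be still somewhat long. It reasoned that the products would be less stable than the reactant, and it judged the transition state to be central.

B: Then on to the calculation. How high is the step?

A: What follows is electronic energy at B3LYP-D3(BJ)/def2-TZVP on geometries from B3LYP-D3(BJ)/def2-SVP in the gas phase, with each barrier counted from the reactant at its lowest located minimum, wherever nothing else is named. The climb from `CCS[S@@](=O)c1cc(F)cc(F)c1` comes out as a 25.4 kcal/mol barrier above the reactant at its lowest located minimum, in electronic energy at B3LYP-D3(BJ)/def2-TZVP//B3LYP-D3(BJ)/def2-SVP in the gas phase. The blind forecast of 26.0 kcal/mol for the barrier in electronic energy above the reactant at its lowest located minimum at B3LYP-D3(BJ)/def2-TZVP//B3LYP-D3(BJ)/def2-SVP in the gas phase turned out 0.6 kcal/mol too high, which counts as a hit.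

B: And the far side of the step?

A: Next comes a 21.8 kcal/mol reaction energy between the separate, relaxed molecules of the two sides, in electronic energy at B3LYP-D3(BJ)/def2-TZVP//B3LYP-D3(BJ)/def2-SVP in the gas phase.

B: What are the distances around H6?

A: On the carbon side the calculation starts from an H6-C6 distance of 1.11 Å at the reactant end of the path and arrives at an H6-C6 distance of 1.37 Å at the transition state. For that bond, the forecast of 1.38 Å for H6-C6 turned out 0.01 Å too long, which counts as a hit. The oxygen side pairs an H6-O8 distance of 0.99 Å at the product end of the path with an H6-O8 distance of 1.23 Å at the transition state. The forecast of 1.28 Å for H6-O8 turned out 0.05 Å too long, which counts as a hit.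

B: And the sulfur-sulfur bond?

A: The path opens with an S2-S4 distance of 2.21 Å at the reactant end of the path and reaches an S2-S4 distance of 2.62 Å at the transition state.

B: Now the electrons.

A: The charges are IAO charges and the bond orders are of Wiberg's kind, in the IAO basis, at B3LYP-D3(BJ)/def2-SVP. Around H6 the saddle point shows an H6-O8 bond order of 0.45 at the transition state and an H6-C6 bond order of 0.43. Along the sulfur chain stand an S2-S4 bond order of 0.38 and a C6-S2 bond order of 1.38.

B: What about the charges on the sulfinyl group?

A: That group starts with S4 with a charge of 0.97 e at the reactant end of the path and O8 with a charge of -0.80 e. It moves on to S4 with a charge of 0.71 e at the transition state and O8 with a charge of -0.64 e.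

B: How far along is the step at the saddle point?

A: H6-O8 has made 56% of its change in bond order, H6-C6 has made 53% of its change in bond order, and S2-S4 has made 52% of its change in bond order. On average the three forming and breaking bonds stand at 53% of their change in bond order. At the transition state, H6-O8, H6-C6 and S2-S4 are about equally far along, with a synchronicity of 0.98 at the transition state. Along the path the bonds change in one stage. The blind forecast that the transition state would be central holds: this is a central transition state.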